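Which bonds does the step `[CH2:3]=[N+:1]=[N-:7].C/[CH:6]=[CH:2]/C=O>>C[C@H:6]1[CH2:3][N:1]=[N:7][C@@H:2]1C=O` change, and how high is its barrier?

In the diazo compound, C3 is a methylene carbon with two hydrogens, double-bonded to N1, which carries the formal positive charge, and N1 is double-bonded to the terminal N7, which carries the formal negative charge. The other molecule is an aldehyde with a carbon-carbon double bond: C6 and C2 are its two alkene carbons, each with one hydrogen, a methyl group sits on C6 and a formyl group on C2, and these two groups are drawn trans across C6-C2. The formyl carbon and its oxygen take part in none of the bond changes as drawn. The step drawn here, read from left to right, is a 1,3-dipolar cycloaddition of a diazo compound to an alkene.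

The three atoms C3, N1 and N7 of the diazo compound add across the two alkene carbons. Two bonds form: C3-C6, between the methylene carbon and the methyl-bearing alkene carbon, and N7-C2, between the terminal nitrogen and the formyl-bearing alkene carbon. C3-N1 drops to a single bond, and C6-C2 drops to a single bond. N1-N7 is drawn as a double bond in the reactant and in the product. At the saddle point the reacting atoms form a ring of five atoms, and the formyl group's C=O is s-cis to the reacting C6-C2 double bond. The product is a neutral five-membered ring of three carbons and two adjacent nitrogens: C6 now bears the methyl group and one hydrogen, C2 the formyl group and one hydrogen, C3 its two hydrogens, and N1 and N7 no formal charge. C6 and C2 are stereocentres in it.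

The geometries come from B3LYP-D3(BJ)/def2-SVP; the barriers, electronic energies in the gas phase, count from the separated molecules. +3.7 kcal/mol: by so much this step's barrier moves from B3LYP-D3(BJ)/def2-SVP, 7.8 kcal/mol, to ωB97M-V/def2-TZVP, 11.5 kcal/mol. The class's own record, 633 steps computed alike: a median move of +4.0 kcal/mol, eight of ten from +3.2 kcal/mol to +5.8 kcal/mol: this step lies inside that span. The barrier at B3LYP-D3(BJ)/def2-SVP with the class's median added came within 1.8 kcal/mol of the barrier at ωB97M-V/def2-TZVP in eight of ten or more of these steps: allow for as much on a next step of the class. For this step too the sum came within the allowance: 11.8 kcal/mol, 0.3 kcal/mol from its barrier at ωB97M-V/def2-TZVP.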